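Before I reach for any number I look at what sits on the atoms that have to react. Here is the methyl member as drawn: `C[CH:2]=[N+:4]=[N-:1].c1cc(C[C:9]#[CH:8])co1>>C[C@@H:2]1[N:4]=[N:1][CH:8]=[C:9]1Cc1ccoc1`. On the left stands a diazo compound, `C[CH:2]=[N+:4]=[N-:1]`, with C2 at one end of its three-atom chain, N4 in the middle and N1 at the other end. C2 bears one hydrogen and the methyl group. On the right stands the alkyne `[CH:8]#[C:9]Cc1ccoc1`. Its end carbon, C8, carries nothing but a hydrogen. Its inner carbon, C9, carries a methylene that ties it to a furan ring. The furan ring touches neither alkyne carbon directly: the methylene stands between them.

That alkyne is common to all four reactions. The one thing that changes is the group on C2. It is methyl in `C[CH:2]=[N+:4]=[N-:1]`, methoxycarbonyl in `COC(=O)[CH:2]=[N+:4]=[N-:1]`, hydrogen in `[CH2:2]=[N+:4]=[N-:1]` and ethyl in `CC[CH:2]=[N+:4]=[N-:1]`. Sorted by the atom bonded to C2, the four fall into three kinds. In the methyl and ethyl members that atom is a saturated carbon, and the ethyl member simply extends the chain by one carbon. In the methoxycarbonyl member it is a carbonyl carbon, with the doubly bonded oxygen and the methoxy oxygen both attached to it. In the hydrogen member C2 bears two hydrogens and no carbon group at all. In every case the varied group sits directly on a reacting atom, and that atom is the one that has to meet C9, the alkyne carbon with the methylene on it.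

The bonds to be made are the same throughout. C2-C9 forms and N1-C8 forms, and the reacting atoms C2, N4, N1, C8 and C9 close into a ring of five atoms. On the way C2-N4 drops to a single bond and C9-C8 drops to a double bond. The drawn product of the methyl member is `C[C@@H:2]1[N:4]=[N:1][CH:8]=[C:9]1Cc1ccoc1`. C2 keeps its hydrogen and its methyl group and is now a ring carbon with four single bonds. C8 keeps its hydrogen too. N4 and N1 sit side by side in the ring, joined by a double bond, and the formal charges they carried in the diazo compound are gone.

Here is what one would expect from the structures alone. The forecaster reasoned that the hydrogen member would be small and easily bent toward the transition state, and that it should have the lowest barrier. The forecaster judged that a methyl group would help the orbital match but would also bump against the side chain on C9, and that the two effects would leave the methyl member just above hydrogen. The forecaster thought that ethyl would act like methyl electronically and would sit a bit higher again, because a larger group would have more conformational freedom to give up. The forecaster argued that the carbonyl group would pull electron density from the dipole and weaken its push into the alkyne, and that the methoxycarbonyl member should have clearly the highest barrier of the four.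

Now for the height of the climb. Energies are given in electronic energy at ωB97M-V/def2-TZVP//B3LYP-D3(BJ)/def2-SVP in the gas phase and a barrier is counted from the separated molecules, unless something else is named. The ordering of the four comes next. The blind forecast that the barriers would rise in the order the hydrogen member, the methyl member, the ethyl member and the methoxycarbonyl member does not hold: in rising order of the barrier in electronic energy above the separated molecules at ωB97M-V/def2-TZVP//B3LYP-D3(BJ)/def2-SVP in the gas phase: the ethyl member, 12.8 kcal/mol, and the methyl member, 13.7 kcal/mol, about the same; the hydrogen member, 16.4 kcal/mol; the methoxycarbonyl member, 18.5 kcal/mol. That leaves a range of 5.7 kcal/mol between the lowest and the highest value of the barrier in electronic energy above the separated molecules at ωB97M-V/def2-TZVP//B3LYP-D3(BJ)/def2-SVP in the gas phase in the series. Beside it stands a range of 4.2 kcal/mol between the lowest and the highest value of the barrier in electronic energy above the separated molecules at B3LYP-D3(BJ)/def2-SVP in the gas phase in the series.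

Next I want to see the transition state itself. How far along are the new bonds there? By bond order is meant the Wiberg bond order in the IAO basis, at B3LYP-D3(BJ)/def2-SVP. The transition state is early in all four members.

Distance is a plain thing to look at, one bond at a time. Take N1-C8. In rising order of the length of N1-C8 at the transition state: the methoxycarbonyl member, 2.21 Å; the ethyl member, 2.32 Å, and the methyl member, 2.32 Å, and the hydrogen member, 2.34 Å, about the same. Then C2-C9, the bond at the carbon that carries the varied group: the optimised structures have a C2-C9 distance of 2.27 Å at the transition state of the methyl member, and a C2-C9 distance of 2.27 Å at the transition state of the ethyl member. For the two remaining members, the same bond shows a C2-C9 distance of 2.24 Å at the transition state of the hydrogen member, and a C2-C9 distance of 2.24 Å at the transition state of the methoxycarbonyl member.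

Bond order gives a second view of those two bonds. C2-C9 has covered 29% of the way to its product bond order at the transition state of the methyl member, and N1-C8 has covered 23% of the way to its product bond order. Turning to the methoxycarbonyl member, C2-C9 has covered 31% of the way to its product bond order at the transition state of the methoxycarbonyl member, and N1-C8 has covered 28% of the way to its product bond order. For hydrogen on C2, C2-C9 has covered 30% of the way to its product bond order at the transition state of the hydrogen member, and N1-C8 has covered 23% of the way to its product bond order. With ethyl on C2, C2-C9 has covered 29% of the way to its product bond order at the transition state of the ethyl member, and N1-C8 has covered 23% of the way to its product bond order.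

Last comes the other end of the path, the finished ring. In rising order of the reaction energy in electronic energy between the separate, relaxed molecules of the two sides at ωB97M-V/def2-TZVP//B3LYP-D3(BJ)/def2-SVP in the gas phase: the ethyl member, -60.4 kcal/mol, and the methyl member, -59.9 kcal/mol, about the same; the hydrogen member, -57.3 kcal/mol; the methoxycarbonyl member, -49.8 kcal/mol. Does the reaction energy go along with the barrier among these four?

Among the four members, in every pair that differs in both, the lower barrier in electronic energy above the separated molecules at ωB97M-V/def2-TZVP//B3LYP-D3(BJ)/def2-SVP in the gas phase goes with the lower reaction energy between the separate, relaxed molecules of the two sides.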